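`O=c1o[cH:7][c:9](-c2ccccc2)[cH:4][cH:1]1.FC(F)(F)[C:5]#[CH:8]`

I start with what is drawn. C1 sits next to the carbonyl carbon of the six-membered ring. C7 sits next to the ring oxygen. The phenyl group sits on C9, and C4 links C9 to C1. On the alkyne, the trifluoromethyl group sits on C5, and C8 carries a hydrogen. I write the step down: `O=c1o[cH:7][c:9](-c2ccccc2)[cH:4][cH:1]1.FC(F)(F)[C:5]#[CH:8]>>O=C1O[C@@H:7]2[C:9](c3ccccc3)=[CH:4][C@H:1]1[C:5](C(F)(F)F)=[CH:8]2`. As drawn, from left to right, this step is a Diels-Alder reaction of a 2-pyrone with an alkyne. Two bonds form, C1-C5 and C7-C8. In the drawn product, C4-C9 is a double bond, and so is C5-C8. The carbonyl carbon and the ring oxygen bridge C1 and C7 there.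

What should happen? The forecaster reasoned that the trifluoromethyl group would make C8 the electrophilic end of the alkyne. The forecaster mistook C7 for the nucleophilic end of the diene, which in this 2-pyrone is C1. The forecaster concluded that C7-C8 would change ahead of C1-C5. It reasoned that neither partner could stabilise a zwitterion well enough to pause, so the path should run in one stage. The forecaster argued that the ring's conjugation would have to be broken. It judged that an alkyne would be a poorer dienophile than an alkene. The trifluoromethyl group should help, and the phenyl group should add little. From these points the forecaster guessed a value for the barrier. The forecaster pictured a central transition state.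

Now I turn to the calculation. I need energies. What follows is electronic energy at B3LYP-D3(BJ)/def2-SVP in the gas phase wherever nothing else is named, with each barrier counted from the complex of the two partners. I need bond orders too. Bond orders are Wiberg bond orders in the IAO basis and charges are IAO charges.

Where does the transition state lie? The transition state comes at 39% of the stretch of the path in which the bonds change. I check C1-C5 and C7-C8 there. At 39% of the stretch of the path in which the bonds change the electronic energy at B3LYP-D3(BJ)/def2-SVP in the gas phase is 23.6 kcal/mol above the complex of the two partners, with C1-C5 at 2.32 Å (bond order 0.27), C7-C8 at 2.19 Å (0.34).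

How high is the climb? It comes out as a barrier of 25.7 kcal/mol in electronic energy above the complex of the two partners at ωB97M-V/def2-TZVP//B3LYP-D3(BJ)/def2-SVP in the gas phase. The calculation also has a barrier of 23.6 kcal/mol in electronic energy above the complex of the two partners at B3LYP-D3(BJ)/def2-SVP in the gas phase. The blind forecast of 23.0 kcal/mol for the barrier in electronic energy above the complex of the two partners at B3LYP-D3(BJ)/def2-SVP in the gas phase was 0.6 kcal/mol too low, which counts as a hit. As for the position of that saddle point, the blind forecast that the transition state would be central does not hold: judged by how far the bond changes have come at the transition state, 31% on average (under 40% early, over 60% late), the transition state is early; the per cent of the stretch says where it lies on the way, which is another measure. The blind forecast that the path would run in one stage holds: the path has a single stage.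

Now I look at C1-C5 and C7-C8. C1-C5 reaches half of its change at 55% of the stretch of the path in which the bonds change. C7-C8 reaches half of its change at 49% of that stretch. As to the sequence, the blind forecast that C7-C8 would change before C1-C5 along the path has the numbers leaning in its favour: they put C7-C8 ahead, though not by enough on every measure for a firm call.

I go on and read C1-C5 and C7-C8 once more. At 96% of the stretch of the path in which the bonds change the electronic energy at B3LYP-D3(BJ)/def2-SVP in the gas phase is 21.7 kcal/mol below the complex of the two partners, with C1-C5 at 1.68 Å (bond order 0.88), C7-C8 at 1.58 Å (0.95). The point at 96% of that stretch is not the path's end: its energy stands 15.4 kcal/mol above the minimum at the product end of the path. The calculation gives a -37.1 kcal/mol reaction energy in electronic energy between the minima at the two ends of the path at B3LYP-D3(BJ)/def2-SVP in the gas phase.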